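`C[C:3]#[N+:9][O-:1].CC(C)N(C)[C:8]#[N:5]`

Which groups sit on the reacting atoms? C3 carries a methyl group, and C8 carries a nitrogen that holds one methyl group and one isopropyl group, as the drawn reaction has it: `C[C:3]#[N+:9][O-:1].CC(C)N(C)[C:8]#[N:5]>>CC(C)N(C)[c:8]1[o:1][n:9][c:3](C)[n:5]1`.

As drawn, from left to right, this step is a 1,3-dipolar cycloaddition of a nitrile oxide to a cyano group.

What is each molecule? In the nitrile oxide, C3 is triply bonded to N9, and N9, with a formal positive charge, is singly bonded to O1, with a formal negative charge. In the other molecule, C8 is triply bonded to N5, and this cyano group stands on the amine nitrogen. Neither C3 nor C8 bears a hydrogen.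

Which bonds are new? C3-N5 forms, joining the carbon of the nitrile oxide to the nitrogen of the cyano group. O1-C8 forms, joining the oxygen of the nitrile oxide to the cyano carbon. No bond breaks as drawn.

What does the product look like as drawn? It has one ring of five atoms, in the sequence O1, N9, C3, N5, C8, and no atom in it has a formal charge. C3-N9 and N5-C8, triple in the reactants, are ring bonds there.

Barriers are heights above the separated molecules; barriers are told in electronic energy, at B3LYP-D3(BJ)/def2-SVP; nothing was optimised in a solvent model: the gas-phase geometries are kept, and the energy in such a model is computed on them as they are. In the gas phase this step's barrier is 8.4 kcal/mol; in a conductor-like polarizable continuum model of acetonitrile it is 13.9 kcal/mol; that makes a shift of +5.5 kcal/mol. Across the 66 steps counted in this class, the barrier shifts by a median of +3.7 kcal/mol, in eight of ten steps by +2.7 kcal/mol to +5.1 kcal/mol; this step belongs to those counted and lies above that span. Should a further step of the class come up, its barrier in the gas phase plus 3.7 kcal/mol stands for the one in the conductor-like model of acetonitrile, plus or minus 1.4 kcal/mol (so far does the span reach from its median); the margin speaks of the shift alone and leaves open whether the continuum model is right. Carried out on this step, the rule gives 8.4 kcal/mol plus 3.7 kcal/mol, that is 12.1 kcal/mol, and the calculation in the conductor-like model of acetonitrile has 13.9 kcal/mol; the two lie 1.8 kcal/mol apart, outside the margin; the barrier in the gas phase, left as it is, lies 5.5 kcal/mol from the value computed in the conductor-like model of acetonitrile.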